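From `C[C:4](C)=[C:1]=O.CC(C)C=[C:6]=[O:3]>>CC(C)/C=[C:6]1/[C:4](C)(C)[C:1](=O)[O:3]1` the bonds to be made can be read off: C4-C6 and C1-O3. The bonds to be reduced in order are the double bonds C4-C1 and C6-O3. As drawn, from left to right, this step is a [2+2] cycloaddition of two ketenes to a 4-alkylidene beta-lactone (the diketene type).

What does each molecule bring? `C[C:4](C)=[C:1]=O` is dimethylketene: C4 carries two methyl groups and is doubly bonded to C1, and C1 is doubly bonded to an oxygen atom that has no label. `CC(C)C=[C:6]=[O:3]` is isopropylketene: C6 is doubly bonded to O3 and to an unlabelled carbon, and that carbon carries one hydrogen and an isopropyl group.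

Which atom meets which? C4, the carbon of dimethylketene with the two methyl groups, is joined to C6, the central carbon of isopropylketene. C1, the central carbon of dimethylketene, is joined to O3, the oxygen of isopropylketene. Each ketene thus gives two adjacent atoms to the new bonds: C4 and C1 from one, C6 and O3 from the other.

What happens to the double bonds at these atoms? C4-C1 drops to a single bond, and the oxygen on C1 keeps its double bond. C6-O3 drops to a single bond, and C6 keeps its double bond to the unlabelled carbon. No bond is broken outright.

What is new in the product? `CC(C)/C=[C:6]1/[C:4](C)(C)[C:1](=O)[O:3]1` has a four-membered ring of C6, C4, C1 and O3, closed by the two new bonds. C4 now bears four carbon neighbours, C1 is the carbonyl carbon of the lactone, and C6 carries the double bond outside the ring.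

Gas phase, electronic energies, barriers from the separated molecules; the geometries come from B3LYP-D3(BJ)/def2-SVP. This step's barrier is 17.7 kcal/mol at M06-2X/def2-TZVP and 16.3 kcal/mol at ωB97M-V/def2-TZVP: it moves by -1.4 kcal/mol. For that change the class's median is -0.9 kcal/mol over 266 steps computed alike; eight of ten lie between -1.8 kcal/mol and -0.3 kcal/mol; this step lies inside that span. For a next step of this class computed alike: add the class's median to the barrier at M06-2X/def2-TZVP and allow for 0.9 kcal/mol: so near the sum came to the barrier at ωB97M-V/def2-TZVP in eight of ten or more of these steps. For this step too the sum came within the allowance: 16.8 kcal/mol, 0.5 kcal/mol from its barrier at ωB97M-V/def2-TZVP.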